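What could be seen in advance, and what could not? The forecaster had the reactant `C[N:4]([OH:9])[CH:2](C)[N:5](C)O`, the product `C[N:4]([N:5](C)O)[CH:2](C)[OH:9]` and the list of the bonds that change. It had no geometry of the saddle point and no energy. The drawn structures say this: C2 carries a methyl group and is bonded to the nitrogen atoms N4 and N5, and each nitrogen bears a methyl group and a hydroxyl group. The hydroxyl oxygen on N4 is O9. In the product O9 sits on C2 and N5 sits on N4. So N4-O9 breaks and C2-N5 breaks, while C2-O9 forms and N4-N5 forms, and the bond between C2 and N4 stays through the whole step. The reacting atoms N4, O9, C2 and N5 make up a ring of four atoms at the transition state.

How did the reasoning go from there? The forecaster pictured two groups changing places across the bond that stays, all in one event. It reasoned that the methyl groups are spectators and that nothing nearby would stabilise the saddle point strongly. The lone pair on N4 was thought to offset some of the weakening of the bond to O9. Even so, the forecaster argued that keeping four bonds partly made at once should be costly, so the barrier was expected to be high. The forecaster judged the trade of bonds to be mildly downhill, so the transition state should lie midway along the path. For the lengths, it reasoned that the breaking C2-N5 bond should be clearly stretched. The forming N4-N5 contact was expected to be the shorter of the two, since the forecaster thought that bonds between two nitrogen atoms are short and that the lone pair of N5 could reach N4 while N5 was still partly tied to carbon.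

What has to be known to test the geometry? The starting and final values of the two bonds, and then their values at the saddle point. The optimised structures have a C2-N5 distance of 1.45 Å at the reactant end of the path and an N4-N5 distance of 1.38 Å at the product end of the path. The new bond between the nitrogen atoms shows an N4-N5 distance of 1.82 Å at the transition state. On this contact, the forecast of 1.95 Å for N4-N5 is 0.13 Å longer than the calculated value and counts as a hit. The bond from carbon to the departing nitrogen comes next, and the saddle point has a C2-N5 distance of 1.72 Å. The forecast of 2.05 Å for C2-N5 is 0.33 Å longer than the calculated value. The guess that N4-N5 would be the shorter of the two contacts does not hold. The two bonds to oxygen complete the ring, with an N4-O9 distance of 2.11 Å and a C2-O9 distance of 2.05 Å.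

Distances alone do not say how far each bond has come, and that question needs a definition: the charges are IAO charges and the bond orders are of Wiberg's kind, in the IAO basis, at B3LYP-D3(BJ)/def2-SVP. By that measure N4-O9 stands at 76% of its change in bond order at the transition state, and C2-O9 stands at 24% of its change in bond order. For the two bonds to N5, N4-N5 stands at 49% of its change in bond order, and C2-N5 stands at 44% of its change in bond order. Where does the charge go meanwhile? The oxygen atom is found as O9 with a charge of -0.44 e at the reactant end of the path and as O9 with a charge of -0.77 e at the transition state. Over the whole ring, the four forming and breaking bonds have made 49% of their change in bond order on average. As to where the saddle point lies on the path, the blind forecast that the transition state would be central holds: the transition state is central.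

How high is the climb? One convention has to be fixed for that: what follows is electronic energy at ωB97M-V/def2-TZVP on geometries from B3LYP-D3(BJ)/def2-SVP in the gas phase wherever nothing else is named, with each barrier counted from the minimum at the reactant end of the path. The end points of the path are separated by a reaction energy in electronic energy between the minima at the two ends of the path at ωB97M-V/def2-TZVP//B3LYP-D3(BJ)/def2-SVP in the gas phase that comes to -15.8 kcal/mol. For the climb itself the calculation finds an 83.6 kcal/mol barrier in electronic energy above the minimum at the reactant end of the path at ωB97M-V/def2-TZVP//B3LYP-D3(BJ)/def2-SVP in the gas phase. Against that figure, the blind forecast of 48.0 kcal/mol for the barrier in electronic energy above the minimum at the reactant end of the path at ωB97M-V/def2-TZVP//B3LYP-D3(BJ)/def2-SVP in the gas phase lies 35.6 kcal/mol under the calculated value.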